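On the drawing `COCS(=O)(=O)[N:5]=[S@:3](C)[C:4](C)(C)[CH3:8]>>COCS(=O)(=O)[NH:5][S:3]C.C[C:4](C)=[CH2:8]`, N5 carries a sulfonyl group and a double bond to S3. The sulfonyl sulfur on N5 holds two oxygens and a methoxymethyl chain. S3, a stereocentre as drawn, bears a methyl group and a tert-butyl group, and the tert-butyl group is attached to S3 through its quaternary carbon C4. C4 carries two methyl groups and C8, which is the third methyl carbon of the same tert-butyl group. H8 is one of the three hydrogens on C8. No formal charge is drawn on any atom of the reactant. In the reaction, H8 passes from C8 to N5: the H8-C8 bond breaks, the H8-N5 bond forms, and in the same step the C4-S3 bond breaks. C8-C4 rises to a double bond, and the carbon skeleton of the former tert-butyl group leaves as the alkene isobutene. In the other product, N5 now bears the former H8, the nitrogen-sulfur bond is drawn single, and S3 is two-coordinate, with its methyl group and N5 as its neighbours.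

A card (a summary in numbers, counted over reactions of one class) of this reaction's class rests on 40 reactions that we have computed ourselves; each is, as drawn, a syn elimination of a sulfilimine over five centres, the nitrogen taking the beta hydrogen, giving an alkene and a sulfenamide; they all start from an N-acylsulfilimine with an ethyl group or a tert-butyl group on sulfur, or an N-sulfonylsulfilimine with an ethyl group or a tert-butyl group on sulfur. Measured from the minimum at the reactant end of the path, every barrier here is an electronic energy at ωB97M-V/def2-TZVP//B3LYP-D3(BJ)/def2-SVP in the gas phase. 33.9 kcal/mol is the card's median barrier, and 30.0 kcal/mol to 35.7 kcal/mol holds eight of ten of its barriers. As an estimate for a member left out, the median of the others has a mean absolute error of 1.7 kcal/mol; for 70% of the members it lies within two kcal/mol. The other members' median gives this reaction 34.0 kcal/mol. This reaction's barrier from the calculation itself is 32.3 kcal/mol. That lies inside the span of the card's middle eight tenths. At 1.7 kcal/mol too high, the estimate's miss is about as large as the card's mean error of 1.7 kcal/mol. At the saddle point, H8-N5: between 1.40 Å and 1.47 Å in eight of ten of the card's reactions, 1.43 Å by the card's estimate, 1.45 Å in the calculation; H8-C8: between 1.25 Å and 1.30 Å in eight of ten of the card's reactions, 1.28 Å by the card's estimate, 1.27 Å in the calculation; C4-S3: between 2.39 Å and 2.55 Å in eight of ten of the card's reactions, 2.41 Å by the card's estimate, 2.55 Å in the calculation.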